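`FC(F)(F)c1ccc([N:6]=[N+:5]=[N-:8])cc1.C[CH:9]=[CH2:1]>>C[C@@H:9]1[N:6](c2ccc(C(F)(F)F)cc2)[N:5]=[N:8][CH2:1]1`

`FC(F)(F)c1ccc([N:6]=[N+:5]=[N-:8])cc1.COC(=O)[CH:9]=[CH2:1]>>COC(=O)[C@@H:9]1[N:6](c2ccc(C(F)(F)F)cc2)[N:5]=[N:8][CH2:1]1`

Each of the two reactions drawn here, read from left to right, is a 1,3-dipolar cycloaddition of an azide to an alkene.

One group is the whole difference between the two drawings: the methyl member has a methyl group on C9 of the alkene, and the methoxycarbonyl member has a methoxycarbonyl group, a methyl ester, on that atom. The azide partner is one and the same in both: a benzene ring with a trifluoromethyl group on one carbon and, on the carbon straight across the ring, a chain of three nitrogens. N6 is the nitrogen tied to the ring, N5 is the middle one with the formal plus charge, and N8 is the end one with the formal minus charge. The alkene is propene in the methyl member and methyl acrylate in the methoxycarbonyl member. Its double bond runs between C9 and C1, and C1 is a bare methylene end. In both reactions two bonds form: N6-C9 and N8-C1. As drawn, C9-C1 drops to a single bond, N6-N5 drops to a single bond, and no bond breaks outright. The changed group sits directly on a reacting atom: C9 gains the new bond to N6. Each product is a ring of five atoms, N6, N5, N8, C1 and C9, a triazoline, with the aryl group on N6 and the methyl or methoxycarbonyl group on C9.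

Two barriers that lie 1.0 kcal/mol or less apart count as too close to call; the zero of both barriers is the separated molecules; the level and the medium stay the same throughout: B3LYP-D3(BJ)/def2-SVP, in the gas phase; both kinds of energy are computed on one set of geometries, optimised at B3LYP-D3(BJ)/def2-SVP, with the harmonic frequencies from there; 298.15 K and 1 atm, ideal gas, are the conditions of the free energies; at the saddle point the two molecules move as one: of two molecules' translation and rotation only one molecule's is left, and the free energy counts that loss where the electronic energy does not.

In electronic energy, the methyl member has a barrier of 12.2 kcal/mol and the methoxycarbonyl member one of 9.2 kcal/mol, a gap of 3.0 kcal/mol with the methoxycarbonyl member as the lower.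

For the methyl member the barrier in free energy is 25.9 kcal/mol, for the methoxycarbonyl member it is 23.4 kcal/mol; the methoxycarbonyl member's is the lower by 2.5 kcal/mol.

The barriers move by +13.7 kcal/mol for the methyl member and by +14.2 kcal/mol for the methoxycarbonyl member between electronic energy and free energy; with its sign, as the methoxycarbonyl member's barrier less the methyl member's, the gap reads -3.0 kcal/mol and then -2.5 kcal/mol: a move of 0.5 kcal/mol.

With 490 pairs of 505 reactions of this class counted, a barrier's move has a median size of 13.8 kcal/mol, a gap's move one of 0.5 kcal/mol, and eight of ten gaps move by no more than 1.0 kcal/mol; 278 of the pairs have a gap that is called in electronic energy: in free energy the order is kept in 222 of these, turned round in none and too close to call in 56; this pair is among those counted.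

When a further pair of the class is taken up, the estimate of the gap in free energy is the gap in electronic energy, to within 1.0 kcal/mol in eight cases of ten; a single barrier is another matter: its median move, 13.8 kcal/mol, is at least twice the gap's, 0.5 kcal/mol; what is counted is what the change of the kind of energy does to a pair's gap, not the error of the harmonic treatment.

Here the gap moves by 0.5 kcal/mol, which is within the allowance of 1.0 kcal/mol; the methoxycarbonyl member has the lower barrier in electronic energy and in free energy alike: the order holds.

How often such an estimate holds was counted on some computed cases of the class; for further cases it may hold less often.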